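`[F:6][C:4][Cl:2].CC[SiH3:7]`

Fluorine F6 and chlorine Cl2 sit on the reacting carbon C4, and that carbon bears no other atom. An ethyl group, two further hydrogens and H7 sit on the reacting silicon Si7. The step as drawn is `[F:6][C:4][Cl:2].CC[SiH3:7]>>CC[SiH2:7][C@@H:4]([F:6])[Cl:2]`.

As drawn, from left to right, this step is an insertion of a singlet carbene into the Si-H bond of a hydrosilane.

Partner A is `[F:6][C:4][Cl:2]`, which bears Cl2, C4 and F6, and partner B is `CC[SiH3:7]`, which bears H7 and Si7.

Which bonds have to change? Two bonds form, C4-Si7 and C4-H7, and one breaks, Si7-H7. The drawn product has F6, Cl2, Si7 and H7 around C4, while Si7 keeps its ethyl group and its two further hydrogens. What remains open is how far each of the three bonds has come at the saddle point, which partner gives electrons, and what the step costs.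

What does the saddle point look like? The optimised structure has lengths of 2.19 Å for C4-Si7 and 1.80 Å for C4-H7 and 1.56 Å for Si7-H7 at the transition state. At the ends of the path stand Si7-H7 measuring 1.50 Å at the reactant end of the path, C4-Si7 measuring 1.92 Å at the product end of the path and C4-H7 measuring 1.10 Å.

Which motion carries the system across? The saddle point has a single imaginary frequency of 328i cm-1, and of the stretching of the three forming and breaking bonds in the imaginary mode, C4-H7 makes up 78%.

How far has each bond come? By bond order is meant the Wiberg bond order in the IAO basis, by charge the IAO charge, at B3LYP-D3(BJ)/def2-SVP. The bond order of C4-H7 at the transition state, 0.31, is smaller than that of C4-Si7, 0.42. At the transition state, C4-Si7 is further along than C4-H7, while Si7-H7 and C4-H7 are about equally far along at the transition state.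

Where between reactants and product does this point lie? On average the three forming and breaking bonds stand at 39% of their change in bond order at the transition state, and this is an early transition state. The path has a single stage.

Which partner gives electrons? In the calculation, partner B has given up 0.13 e of charge at the transition state, and partner A has taken up 0.13 e of charge at the transition state. The silicon atom carries a charge of 0.62 e on Si7 at the reactant end of the path and then a charge of 0.73 e on Si7 at the transition state.

How high is the climb? The setting, unless another is named: electronic energy, ωB97M-V/def2-TZVP//B3LYP-D3(BJ)/def2-SVP, the gas phase, with a barrier measured from the separated molecules. The calculation gives a 6.0 kcal/mol barrier above the separated molecules, in electronic energy at ωB97M-V/def2-TZVP//B3LYP-D3(BJ)/def2-SVP in the gas phase.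

Where does the step end? The computed step closes with a -69.4 kcal/mol reaction energy between the separate, relaxed molecules of the two sides, in electronic energy at ωB97M-V/def2-TZVP//B3LYP-D3(BJ)/def2-SVP in the gas phase.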